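Boron shift pair, notes for later. Drawn for the isopropyl member: `CC(C)[B:2](C)[CH2:8][C:7]#[N:1]>>CC(C)[B:2](C)[N:1]=[C:7]=[CH2:8]`. B2 carries three groups: a methyl group, the isopropyl group and the cyanomethyl arm, bound through the methylene carbon C8. Inside that arm C8 is joined to C7, and C7 is joined to N1 by a triple bond. In the cyclopropyl member, `C[B:2]([CH2:8][C:7]#[N:1])C1CC1`, a three-membered ring takes the place of the isopropyl group, and nothing else on the drawing differs. The varied group sits directly on B2, the atom where one bond forms and another breaks. B2-N1 forms, B2-C8 breaks, C8-C7 rises to a double bond and C7-N1 drops to a double bond. Boron moves from one end of the arm to the other, and the arm ends up as a chain of C8, C7 and N1 joined by two double bonds.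

From the structures alone, the forecaster reasoned that the bent bonds of the cyclopropyl ring would donate into the empty p orbital of boron. That donation should steady the reactant. It should then be partly given up on the way to the transition state, with the p orbital taken up by the new bond to nitrogen. The forecaster thought an isopropyl group would offer only ordinary donation and would leave boron more electrophilic. The forecaster expected the isopropyl member to have the lower barrier. It also guessed a size for the gap and reasoned that the ring would be only a weak pi donor.

What follows is electronic energy at ωB97M-V/def2-TZVP on geometries from B3LYP-D3(BJ)/def2-SVP in the gas phase, with each barrier counted from the reactant at its lowest located minimum, wherever nothing else is named. On the order of the two members, the blind forecast that the isopropyl member would have the lower barrier holds: the barrier in electronic energy above the reactant at its lowest located minimum at ωB97M-V/def2-TZVP//B3LYP-D3(BJ)/def2-SVP in the gas phase for the cyclopropyl member, 30.2 kcal/mol, is higher than that for the isopropyl member, 27.4 kcal/mol. The barrier in electronic energy above the reactant at its lowest located minimum at ωB97M-V/def2-TZVP//B3LYP-D3(BJ)/def2-SVP in the gas phase of the cyclopropyl member lies 2.8 kcal/mol above that of the isopropyl member. As for the size of that gap, the blind forecast of 2.0 kcal/mol for the gap by which the isopropyl member would lie below the other, both barriers taken in electronic energy above the reactant at its lowest located minimum at ωB97M-V/def2-TZVP//B3LYP-D3(BJ)/def2-SVP in the gas phase, came out 0.8 kcal/mol too small, which counts as a hit.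

Now the two transition states. The bond orders are of Wiberg's kind, in the IAO basis, at B3LYP-D3(BJ)/def2-SVP. The varied group sits on B2, and the bond to look at next is B2-C8, the one that breaks. The share of its change in bond order that B2-C8 has made at the transition state of the cyclopropyl member, 60%, is smaller than that at the transition state of the isopropyl member, 66%. Then B2-N1, the bond that forms, and the two bonds as a pair: the two members are about the same in the mean share of their change in bond order that the two forming and breaking bonds have made, the share of its change in bond order that B2-N1 has made and the synchronicity, all at the transition state. On the place of the saddle point along the path, the transition state is central in both members.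

The step ends at `C=C=NB(C)C(C)C` for the isopropyl member and at `C=C=NB(C)C1CC1` for the cyclopropyl member, and for these two ends the reaction energy in electronic energy between the reactant and the product, each at its lowest located minimum at ωB97M-V/def2-TZVP//B3LYP-D3(BJ)/def2-SVP in the gas phase for the isopropyl member, 1.1 kcal/mol, is lower than that for the cyclopropyl member, 2.7 kcal/mol. Last, at the level used for the geometries, the barrier in electronic energy above the reactant at its lowest located minimum at B3LYP-D3(BJ)/def2-SVP in the gas phase for the cyclopropyl member, 30.0 kcal/mol, is higher than that for the isopropyl member, 27.2 kcal/mol.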